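`O=[C:6]=[CH:9]F.CC(C)C=[C:2]=[O:8]`

Fluorine and one hydrogen sit on C9, the terminal carbon of `O=[C:6]=[CH:9]F`, and the neighbouring C6 carries only its oxygen. In `CC(C)C=[C:2]=[O:8]` the central carbon C2 is double-bonded to O8 on one side. On its other side C2 is double-bonded to a carbon that bears an isopropyl group and one hydrogen.

The step drawn here, read from left to right, is a [2+2] cycloaddition of two ketenes to a 4-alkylidene beta-lactone (the diketene type).

Which bonds have to change? C9-C2 forms and C6-O8 forms. C9-C6 drops to a single bond, and C2-O8 drops to a single bond. The drawn lactone holds a four-membered ring. The oxygen on C6 stays outside that ring as the carbonyl oxygen, and the carbon with the isopropyl group stays outside it as well, still double-bonded to C2. C9 keeps its fluorine and its hydrogen, and in the drawn product it is a stereocentre.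

What would one expect from these structures alone? The forecaster reasoned that fluorine on C9 would push lone-pair density into the neighbouring pi system and make C9 a nucleophile toward C2, which probably mistakes the cause: such donation favours the far carbon, C6, and C9 owes its nucleophilicity to the ketene oxygen. It reasoned that C6 would be the natural target for O8. The forecaster argued that the carbon-carbon bond could form through an orthogonal approach of the two cumulenes. It thought that the carbon-oxygen bond would demand a rotation of the fragments into the ring plane. The forecaster concluded that C9-C2 would develop first and that C6-O8 would stay long for a while. It expected the ring to close in a second stage behind the single saddle point, and it expected that saddle point to be central on the path. The forecaster reasoned that both partners would lose their cumulene stabilization and that a four-membered ring would have to be built; it thought the polar match of the partners would lower that cost somewhat.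

To what do the numbers below refer? The level is B3LYP-D3(BJ)/def2-SVP in the gas phase and the energies are given in electronic energy, unless something else is named; a barrier is counted from the complex of the two partners. Bond orders are Wiberg bond orders in the IAO basis and charges are IAO charges.

The two distances to watch are those between the atoms of the new ring bonds, C9 to C2 and C6 to O8. At 1% of the stretch of the path in which the bonds change the electronic energy at B3LYP-D3(BJ)/def2-SVP in the gas phase is 9.4 kcal/mol above the complex of the two partners, with C9-C2 at 2.42 Å (bond order 0.08), C6-O8 at 2.78 Å (0.02).

How high is the saddle point that the path has to cross? The calculation gives a barrier in electronic energy above the complex of the two partners at B3LYP-D3(BJ)/def2-SVP in the gas phase that comes to 18.5 kcal/mol. Right beside it stands a barrier in electronic energy above the complex of the two partners at ωB97M-V/def2-TZVP//B3LYP-D3(BJ)/def2-SVP in the gas phase that comes to 17.4 kcal/mol. As to the height, the blind forecast of 29.0 kcal/mol for the barrier in electronic energy above the complex of the two partners at B3LYP-D3(BJ)/def2-SVP in the gas phase lies 10.5 kcal/mol over the calculated value.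

Where does the saddle point lie in the stretch in which the bonds change? The transition state lies at 28% of the stretch of the path in which the bonds change. The blind forecast that the transition state would be central does not hold: judged by how far the bond changes have come, the transition state is early.

How do the two new bonds share the work? At the saddle point itself, C9-C2 is further along than C6-O8 at the transition state. Over the whole stretch, C9-C2 reaches half of its change at 29% of the stretch of the path in which the bonds change, and C6-O8 reaches half of its change at 66% of that stretch. Turning to the sequence, the blind forecast that C9-C2 would change before C6-O8 along the path holds: along the path C6-O8 lags behind C9-C2.

Does the path pass through one spell of bond change or two? The forecast that the path would run in two stages does not hold: along the path the bonds change in one stage.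

The next place to look is the same pair of ring bonds, this time on the far side of the saddle point, where the energy has passed the level of the complex. At 76% of the stretch of the path in which the bonds change the electronic energy at B3LYP-D3(BJ)/def2-SVP in the gas phase is 5.5 kcal/mol below the complex of the two partners, with C9-C2 at 1.52 Å (bond order 0.91), C6-O8 at 1.73 Å (0.64). The point at 76% of that stretch is not the path's end: its energy stands 28.9 kcal/mol above the minimum at the product end of the path. The step has a reaction energy in electronic energy between the minima at the two ends of the path at B3LYP-D3(BJ)/def2-SVP in the gas phase that comes to -34.4 kcal/mol.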